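The bonds to make and break can be read straight off the reaction as drawn: `O=[CH:6][NH:8][CH:3]1CC1>>C1C[C:3]1=[NH:8].O=[CH2:6]`. The steps of its class are taken from two public data sets and computed anew: those in which the same pattern of bonds between the same elements forms, breaks and changes in order. The starting material, `O=[CH:6][NH:8][CH:3]1CC1`, is a formamide whose nitrogen carries a cyclopropyl ring. In the labelled drawing, C6 is the formyl carbon: it has its double bond to oxygen, one hydrogen of its own and its single bond to N8. N8 is the amide nitrogen, bonded to C6 and C3 and bearing one hydrogen. C3 is the ring carbon that bears the nitrogen. Besides N8, it carries H3 and its two ring neighbours, plain methylene carbons that complete a three-membered ring.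

One bond forms here, C6-H3, and two break, C3-H3 and C6-N8, while N8-C3 rises to a double bond. H3 is the hydrogen that changes hands: it starts on the ring carbon and ends on the formyl carbon. The amide link between C6 and N8 is cut in the same step. At the saddle point, the reacting atoms C3, H3, C6 and N8 form a ring of four atoms. The oxygen stays on C6, and the two methylene carbons keep all their bonds.

Two molecules come out. `[NH:8]=[C:3]1CC1` is cyclopropanimine: C3 now has a double bond to N8 and bears no hydrogen, and N8 keeps its own hydrogen. `[CH2:6]=O` is formaldehyde: C6 now bears two hydrogens, the former H3 among them, beside its oxygen.

Both barriers are electronic energies in the gas phase, counted from the minimum at the reactant end of the path, on geometries from B3LYP-D3(BJ)/def2-SVP. 95.9 kcal/mol at B3LYP/def2-SVP, 95.9 kcal/mol at B3LYP-D3(BJ)/def2-SVP: this step's barrier moves by 0.0 kcal/mol between the two. Its class, 86 steps computed alike, has a median of -0.3 kcal/mol for that change, with eight of ten from -0.7 kcal/mol to +0.2 kcal/mol: this step lies inside that span. The class's median move, -0.3 kcal/mol, is small: what counts on a next step of this class computed alike is the allowance: the barrier at B3LYP/def2-SVP with the median added came within 0.5 kcal/mol of the barrier at B3LYP-D3(BJ)/def2-SVP in eight of ten or more of these steps. For this step too the sum came within the allowance: 95.6 kcal/mol, 0.3 kcal/mol from its barrier at B3LYP-D3(BJ)/def2-SVP; with nothing added the two barriers lie 0.0 kcal/mol apart; this step is one of the 86 steps counted.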